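We begin with a ring of five atoms, the reacting atoms of the transition state, and we put on the board the two molecules that supply them: `C[Si](C)(C)[N:8]=[N+:4]=[N-:2]` and `COCC[C:3]#[CH:9]`. Three of the five are the nitrogens of the azide, in a row. N8 carries the trimethylsilyl group, N4 stands in the middle with the formal plus charge, and N2 is the terminal nitrogen with the formal minus charge. The other two atoms are the carbons of the alkyne. C3 carries the methoxyethyl chain, and C9 carries the hydrogen.

Each end of the azide has to find a carbon, and there are two ways to pair them. We write one pairing as `C[Si](C)(C)[N:8]=[N+:4]=[N-:2].COCC[C:3]#[CH:9]>>COCC[c:3]1[n:2][n:4][n:8]([Si](C)(C)C)[cH:9]1`. Here N8-C9 and N2-C3 form, and the name of this path says what we see: substituted carbon at terminal nitrogen. The other pairing is `C[Si](C)(C)[N:8]=[N+:4]=[N-:2].COCC[C:3]#[CH:9]>>COCC[c:3]1[n:8]([Si](C)(C)C)[n:4][n:2][cH:9]1`. Here N8-C3 and N2-C9 form, and this path goes by the name substituted carbon at substituted nitrogen. Each pairing closes a ring of five atoms. We can read the difference off the drawings: in `COCC[c:3]1[cH:9][n:8]([Si](C)(C)C)[n:4][n:2]1` C9 stands between C3 and N8, and in `COCC[c:3]1[cH:9][n:2][n:4][n:8]1[Si](C)(C)C` C3 and N8 are bonded directly.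

We need one convention for what comes next: bond orders are Wiberg bond orders in the IAO basis, at B3LYP-D3(BJ)/def2-SVP. Now we have our questions. How far have the new bonds come at each transition state? Do the two new bonds of a path keep pace with each other? And how high does each barrier stand?

We take the substituted carbon at terminal nitrogen path now. The optimised transition state has 2.14 Å for N8-C9 and 2.17 Å for N2-C3 at the transition state of the substituted carbon at terminal nitrogen path. In terms of bond order, N8-C9 has made 25% of its change in bond order, and N2-C3 has made 23% of its change in bond order.

Then we turn to the other pairing on the board. For this path the calculation locates a transition state with 2.20 Å for N8-C3 and 2.08 Å for N2-C9 at the transition state of the substituted carbon at substituted nitrogen path. Its bond orders tell us that N8-C3 has made 23% of its change in bond order, and N2-C9 has made 26% of its change in bond order.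

With both structures drawn, we can ask for their heights. Energies are given in electronic energy at ωB97M-V/def2-TZVP//B3LYP-D3(BJ)/def2-SVP in the gas phase and a barrier is counted from the separated molecules, unless something else is named. Setting the two paths side by side, going from the substituted carbon at substituted nitrogen path to the substituted carbon at terminal nitrogen path raises the barrier in electronic energy above the separated molecules at ωB97M-V/def2-TZVP//B3LYP-D3(BJ)/def2-SVP in the gas phase by 1.3 kcal/mol, from 23.2 kcal/mol to 24.5 kcal/mol. Our verdict comes from the same comparison: the substituted carbon at substituted nitrogen path is favoured over the substituted carbon at terminal nitrogen path, of the paths computed.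

What sets the two transition states apart? We go back to the new bonds and compare them within each path, beginning with the lengths. In the calculation, N8-C9 at the transition state of the substituted carbon at terminal nitrogen path, 2.14 Å, and N2-C3, 2.17 Å, are about the same. Across the board, N8-C3 at the transition state of the substituted carbon at substituted nitrogen path, 2.20 Å, is longer than N2-C9, 2.08 Å.

Do the bond orders tell the same story as those lengths? For one pairing, at the transition state of the substituted carbon at terminal nitrogen path, N8-C9 and N2-C3 are about equally far along. For the other, at the transition state of the substituted carbon at substituted nitrogen path, N2-C9 and N8-C3 are about equally far along.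

Where do these saddle points stand along the way from the separated molecules to the rings? On that question, the transition state is early in both paths.

We still have the two rings themselves to compare. Here the reaction energy in electronic energy between the separate, relaxed molecules of the two sides at ωB97M-V/def2-TZVP//B3LYP-D3(BJ)/def2-SVP in the gas phase on the substituted carbon at terminal nitrogen path, -66.2 kcal/mol, is higher than that on the substituted carbon at substituted nitrogen path, -67.9 kcal/mol.

One last question: how far does the gap between the barriers hang on the method? From the calculation that supplied the geometries, the barrier in electronic energy above the separated molecules at B3LYP-D3(BJ)/def2-SVP in the gas phase on the substituted carbon at terminal nitrogen path, 18.7 kcal/mol, is higher than that on the substituted carbon at substituted nitrogen path, 16.4 kcal/mol.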